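`C[C@H:4]1[CH:9]=[C:7](C=O)[CH2:8][C:5]1=[O:6]>>C/[CH:4]=[CH:9]/[C:7](C=O)=[CH2:8].[C-:5]#[O+:6]`

`C[Si](C)(C)C[C:7]1=[CH:9][C@@H:4](C)[C:5](=[O:6])[CH2:8]1>>C[Si](C)(C)C[C:7](/[CH:9]=[CH:4]/C)=[CH2:8].[C-:5]#[O+:6]`

As drawn, from left to right, either reaction is a cheletropic loss of carbon monoxide from a cyclic ketone to a diene.

One group separates the two structures: C7 carries a formyl group in the formyl member and a (trimethylsilyl)methyl group in the (trimethylsilyl)methyl member. Each reactant is a five-membered ring ketone whose ring runs through C4, C9, C7, C8 and C5. C5 is the carbonyl carbon and bears O6, C4 bears a methyl group and one hydrogen, C8 is a methylene carbon, and C9 and C7 share the ring's carbon-carbon double bond. In both reactions two bonds break, C4-C5 and C8-C5, and no bond forms between atoms that are unbonded in the reactant. C5 departs with O6, and the double bond of the ketone becomes the triple bond of carbon monoxide. In the chain that remains, C4-C9 rises to a double bond, C7-C8 rises to a double bond, and C9-C7 drops to a single bond. The varied group stands on neither end of a breaking bond: C7 is next to C8, which loses its bond to C5, and two bonds from C4. The products of each reaction are carbon monoxide and an open-chain diene with a methylene end at C8 and a methyl group on C4.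

The numbers compared are electronic energies at B3LYP-D3(BJ)/def2-SVP; at 1.0 kcal/mol or less a gap counts as too close to call; the energies in both media rest on the geometries optimised in the gas phase; both members' barriers are counted from the reactant at its lowest located minimum.

The barriers in the gas phase are 49.6 kcal/mol for the formyl member and 50.6 kcal/mol for the (trimethylsilyl)methyl member, a gap of 1.0 kcal/mol: too close to call.

The formyl member comes to a barrier of 50.6 kcal/mol in a conductor-like polarizable continuum model of toluene, the (trimethylsilyl)methyl member to one of 51.8 kcal/mol; the gap is 1.2 kcal/mol, and the lower barrier is the formyl member's.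

With the change of medium the formyl member's barrier moves by +1.0 kcal/mol and the (trimethylsilyl)methyl member's by +1.2 kcal/mol; the (trimethylsilyl)methyl member's barrier less the formyl member's makes a gap of +1.0 kcal/mol before the change and of +1.2 kcal/mol after, a move of 0.2 kcal/mol.

Across 320 counted pairs of 264 reactions in this class, a gap moves by 0.1 kcal/mol in the median where a barrier moves by 1.1 kcal/mol (sizes alone), and by 0.3 kcal/mol or less in eight pairs of ten; taken over the 131 pairs whose gap is called in the gas phase: the same order in the conductor-like model of toluene in 122, the other order in none, too close to call in 9; this pair is among those counted.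

If a further pair of this class is in question, the gap in the gas phase stands for the gap in the conductor-like model of toluene, give or take 0.3 kcal/mol in eight cases of ten; a barrier by itself moves by 1.1 kcal/mol in the median, at least twice as far as a gap (0.1 kcal/mol); the 0.3 kcal/mol comes from the spread of the gaps' moves and says nothing of the error of the continuum model.

The gap of this pair moves by 0.2 kcal/mol, which lies within the 0.3 kcal/mol that covers eight cases of ten; and an order that cannot be called in the gas phase is called in the conductor-like model of toluene: the lower barrier is the formyl member's.

How often such an estimate holds was counted on some computed cases of the class; for further cases it may hold less often.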